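Take `C(C)C(c1cc(n2c1c(=O)[n:1]([c:4](-[c:3]1[cH:7]cc(OC)c[c:2]1[CH3:6])[n:5]2)C(C)C)C)CC`, molecule A, and start at its branched pentyl tail. That group sits on a five-membered ring that also holds a methyl group and a ring nitrogen. This ring shares an edge with a six-membered ring carrying a carbonyl group, and there you reach N1, C4 and N5. From C4 the bond C3-C4 runs out to a benzene ring with a methoxy group. Now take `c12[n:8](C3CC3)[c:9](-[c:10]3[c:13]([CH3:11])ncn[cH:14]3)[n:12]c2cc(c(c1)F)F`, molecule B, and start at its pair of fluorine atoms. They sit on a benzene ring fused to a five-membered ring holding N8, C9 and N12, and from C9 the bond C10-C9 runs out to a pyrimidine ring.

Each shows a rotation about the bond that joins two aromatic rings, through the plane. You can see what is alike: in both drawings a carbon of an outer six-membered aromatic ring is bonded to a ring carbon lying between a pair of ring nitrogens. What differs sits in the rings: C4 belongs to a six-membered ring and C9 to a five-membered one, the outer ring is benzene in molecule A and pyrimidine in molecule B, and the branched carbon belongs to an isopropyl group on N1 but a cyclopropyl ring on N8. The origin of both geometries and energies is a neural network potential named OrbMol v2.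

Who are the neighbours in molecule A? Next to the axis of molecule A, N1 bears a branched alkyl carbon, N5 is bare, C2 bears a methyl group and C7 bears a hydrogen. And as the rings pass? Going through the plane brings C2 of molecule A past N5 and C7 past N1. The angle between the two ring planes of molecule A is about 90° in the form it leaves, 24° at the saddle and about 90° in the form it reaches. At the saddle point, where C2 of molecule A meets N5, H6···N5 is down to 2.44 Å. What does the passage cost? The measure is gas-phase electronic energy, from the starting form. You read a barrier of 15.7 kcal/mol for molecule A. Each barrier comes from one starting conformer only. The end minus the start of molecule A comes to 0.1 kcal/mol, and the two count as level. The potential imitates ωB97M-V/def2-TZVPD.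

Turn now to the second drawing and its cyclopropyl ring. Around C10-C9 of molecule B, N8 bears a branched alkyl carbon, N12 is bare, C13 bears a methyl group and C14 bears a hydrogen. In the flat form of molecule B C13 lines up with N12, and C14 with N8. The twist of one ring against the other of molecule B reads 14° at the transition state, against about 50° in the form it leaves and about 55° in the form it reaches. At the transition state, where C13 of molecule B meets N12, H11···N12 is down to 2.50 Å. Here the climb comes to a 6.2 kcal/mol barrier for molecule B. The end minus the start of molecule B comes to 0.3 kcal/mol, and the two count as level. Each molecule has one computed transition state here, and others may exist.

Now set the pair side by side: what does the step from one drawing to the other add? From molecule B to molecule A the barrier goes up by 9.5 kcal/mol. Recall the drawings: a six-membered ring against a five-membered ring at the moving bond, a benzene ring against a pyrimidine ring. These are different molecules, so a gap in barrier need not come from the axis alone.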